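The drawing comes first: `CCC(=O)[C:8]([O:1][CH2:3][C:9]#[CH:7])=[CH2:5]>>CCC(=O)[C:8](=[O:1])[CH2:5][CH:7]=[C:9]=[CH2:3]`. C8 is the busy atom. It bears O1, a double bond to the methylene C5, and a ketone carbonyl that carries an ethyl group. O1 bears C3, a methylene. C3 is joined to C9, and C9 has a triple bond to the terminal alkyne carbon C7. On the right side, C8 has a double bond to O1, C5 is a methylene bound to C7, and C7, C9 and C3 make an allene with C9 in the middle. The ketone carbonyl stays as drawn. As drawn, from left to right, this step is a propargyl Claisen-type [3,3]-sigmatropic rearrangement to an allene.

Now I fix what must change. C5-C7 forms and O1-C3 breaks. C8-O1 rises to a double bond, C5-C8 drops to a single bond, C7-C9 drops from a triple to a double bond, and C3-C9 gains double-bond character. At the transition state the reacting atoms form a ring of six atoms: O1, C3, C9, C7, C5 and C8.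

What should the path look like? From the structures, the two bond changes should be coupled in a single stage, with no intermediate. The forecaster reasoned that the acyl group on C8 would stabilise negative charge on the O1-C8 fragment. It argued that O1-C3 would therefore break ahead of C5-C7 forming. The forecaster thought that bending the alkyne would keep the barrier up. It reasoned that the acyl group and the new carbonyl would pull the barrier down. The forecaster guessed a figure from that balance. It judged that the transition state would be central.

I turn to the calculation and set my terms. Energies are given in electronic energy at B3LYP-D3(BJ)/def2-SVP in the gas phase, unless something else is named, and a barrier is counted from the minimum at the reactant end of the path. The bond orders are of Wiberg's kind, in the IAO basis.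

I look at C5-C7 and O1-C3. 1% into the stretch of the path in which the bonds change, the electronic energy at B3LYP-D3(BJ)/def2-SVP in the gas phase stands at 14.6 kcal/mol above the minimum at the reactant end of the path; C5-C7 is 2.66 Å long (bond order 0.05), O1-C3 is 1.46 Å long (0.89).

Where does the transition state lie? The transition state lies at 41% of the stretch of the path in which the bonds change. The blind forecast that the transition state would be central does not hold: the two forming and breaking bonds have made 37% of their change in bond order at the transition state, on average: by that measure (under 40% early, over 60% late) it is early; where it lies on the way, in per cent of the stretch, is another measure.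

How high is the pass? The calculation gives a 29.9 kcal/mol barrier in electronic energy above the minimum at the reactant end of the path at ωB97M-V/def2-TZVP//B3LYP-D3(BJ)/def2-SVP in the gas phase. Beside it comes a 25.6 kcal/mol barrier in electronic energy above the minimum at the reactant end of the path at B3LYP-D3(BJ)/def2-SVP in the gas phase. The blind forecast of 28.0 kcal/mol for the barrier in electronic energy above the minimum at the reactant end of the path at B3LYP-D3(BJ)/def2-SVP in the gas phase was 2.4 kcal/mol too high.

Do C5-C7 and O1-C3 change together or one after the other? The blind forecast that O1-C3 would change before C5-C7 along the path stays open: the calculation does not settle it.

And the shape of the path? The forecast that the path would run in one stage holds: the path runs in one stage.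

I return to C5-C7 and O1-C3. 97% into the stretch of the path in which the bonds change, the electronic energy at B3LYP-D3(BJ)/def2-SVP in the gas phase stands at 5.8 kcal/mol below the minimum at the reactant end of the path; C5-C7 is 1.56 Å long (bond order 0.93), O1-C3 is 2.35 Å long (0.05). At 97% of that stretch the path is not yet at its end: the energy there lies 16.8 kcal/mol above the minimum at the product end of the path. The step as a whole comes with a reaction energy in electronic energy between the minima at the two ends of the path at B3LYP-D3(BJ)/def2-SVP in the gas phase that comes to -22.6 kcal/mol.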